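How high is the barrier for the step `CC[N-:1]/[N+:7](C)=[N:3]/C.C1C[CH:2]=[CH:8]O1>>CC[N:1]1[N:7](C)[N:3](C)[C@H:8]2OCC[C@@H:2]12`, and what does its transition state look like?

Let us begin with what the forecaster could see, and what it could not. It saw the structures and the bonds that change. It saw no number of the calculation.

The step drawn here, read from left to right, is a 1,3-dipolar cycloaddition of an azimine to an alkene. Partner A is `CC[N-:1]/[N+:7](C)=[N:3]/C`, which bears N1, N3 and N7, and partner B is `[CH:2]1=[CH:8]OCC1`, which bears C2 and C8.

Look at partner A along its chain of three nitrogens. N1 bears the ethyl group and the formal negative charge, N7 in the middle bears a methyl group and the formal positive charge, and N3 at the other end bears a methyl group of its own. Partner B is a ring of five atoms, in which C8 is bonded to the ring oxygen and C2 to a methylene carbon, with a double bond between them. Two bonds form, N3-C8 and N1-C2. N3-N7 drops to a single bond, and C8-C2 drops to a single bond as well. The atoms N1, N7, N3, C8 and C2 make up a new ring of five atoms in the product.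

Now follow the forecaster. It reasoned that N1 would be the more nucleophilic end of the dipole, and it reasoned that N3 would be the more electrophilic end. It reasoned that the ring oxygen would polarise the alkene, with C8 able to bear positive character and C2 acting as the nucleophilic terminus. The forecaster concluded that the two new bonds should form out of step. It expected the oxygen lone pair to support developing charge in the pairing of N3 with C8. The forecaster expected N3-C8 to be the more advanced bond, and it expected N1-C2 to be clearly longer because that bond joins two ends it judged electron-rich. The forecaster judged the dipole a reactive, charge-separated species. It reasoned that closing two bonds from the complex would still cost something, and it guessed a value for the free-energy barrier. It guessed a length for each new bond as well, and it concluded that the transition state would sit at a central position along the path.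

With those expectations written down, we can open the calculation, starting from the geometry. The calculation has N3-C8 measuring 2.12 Å at the transition state. The forecast of 2.12 Å for N3-C8 was exactly right, which counts as a hit. Across the ring, the optimised structure shows N1-C2 measuring 2.20 Å. The forecast of 2.35 Å for N1-C2 was 0.15 Å too long, which counts as a hit. For scale, the finished ring has N3-C8 measuring 1.46 Å at the product end of the path and N1-C2 measuring 1.47 Å.

Lengths are one ruler and bond orders another, and the bond orders are of Wiberg's kind, in the IAO basis and the charges are IAO charges, at B3LYP-D3(BJ)/def2-SVP. The two new bonds show an N3-C8 bond order of 0.35 at the transition state and an N1-C2 bond order of 0.35. The bonds of the old framework carry an N3-N7 bond order of 1.26, an N1-N7 bond order of 1.29 and a C8-C2 bond order of 1.44. Set against the whole path, on average the two forming bonds stand at 36% of their change in bond order. The blind forecast that the transition state would be central does not hold: this is an early transition state. Seen as a whole, the path runs in one stage.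

Turning to energy, the setting, unless another is named: free energy (low modes after Grimme, 1 atm), ωB97M-V/def2-TZVP//B3LYP-D3(BJ)/def2-SVP, the gas phase, with a barrier measured from the complex of the two partners. This step's numbers are for its exo transition state. What must the partners pay to reach this geometry? The bill starts with 24.2 kcal/mol of electronic energy to distort partner A into its transition-state shape at B3LYP-D3(BJ)/def2-SVP in the gas phase. It goes on with 8.2 kcal/mol of electronic energy to distort partner B into its transition-state shape at B3LYP-D3(BJ)/def2-SVP in the gas phase. Against that comes an electronic interaction energy of -14.0 kcal/mol between the two distorted partners at the transition state at B3LYP-D3(BJ)/def2-SVP in the gas phase. The 24.2 kcal/mol of electronic energy to distort partner A, the 8.2 kcal/mol of electronic energy to distort partner B and the electronic interaction energy of -14.0 kcal/mol between them add up to the barrier of 18.4 kcal/mol in electronic energy above the separated molecules at B3LYP-D3(BJ)/def2-SVP in the gas phase. On the orbital side, the gap from the HOMO of partner A to the LUMO of partner B at B3LYP-D3(BJ)/def2-SVP, 6.1 eV, is larger than the gap from the HOMO of partner B to the LUMO of partner A at B3LYP-D3(BJ)/def2-SVP, 5.0 eV.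

The step as a whole comes with a reaction energy of -31.9 kcal/mol at ωB97M-V/def2-TZVP//B3LYP-D3(BJ)/def2-SVP in the gas phase, in free energy (low modes after Grimme, 1 atm), between the minima at the two ends of the path. That leaves your question, and the answer is a barrier of 20.5 kcal/mol at ωB97M-V/def2-TZVP//B3LYP-D3(BJ)/def2-SVP in the gas phase, in free energy (low modes after Grimme, 1 atm), above the complex of the two partners. The blind forecast of 20.0 kcal/mol for the barrier in free energy (low modes after Grimme, 1 atm) above the complex of the two partners at ωB97M-V/def2-TZVP//B3LYP-D3(BJ)/def2-SVP in the gas phase was 0.5 kcal/mol too low, which counts as a hit.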